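`O=c1o[cH:3][cH:9][cH:7][c:5]1C(F)(F)F.FC(F)(F)[C:1]#[CH:4]>>O=C1O[C@@H:3]2[CH:9]=[CH:7][C@@:5]1(C(F)(F)F)[C:1](C(F)(F)F)=[CH:4]2`

`O=c1o[cH:3][cH:9][cH:7][c:5]1C(F)(F)F.CS[C:1]#[CH:4]>>CS[C:1]1=[CH:4][C@H:3]2OC(=O)[C@:5]1(C(F)(F)F)[CH:7]=[CH:9]2`

As drawn, from left to right, either reaction is a Diels-Alder reaction of a 2-pyrone with an alkyne.

The one change: the substituent on C1 of the alkyne. In the trifluoromethyl member C1 carries a trifluoromethyl group, and in the methylthio member it carries a methylthio group, attached through sulfur. That group stands directly on a reacting atom: C1 is one end of a new bond. Both alkynes are terminal, with a hydrogen on C4. The other partner is the same pyrone in both members, a six-membered ring. Going round from the ring oxygen, it runs C3, C9, C7, C5, then the carbonyl carbon, which closes back to the oxygen. C3 bears a hydrogen and C5 bears a trifluoromethyl group of its own, present in both members and separate from the group that varies. Two bonds form: C5-C1 and C3-C4. None of the drawn bonds breaks. With the pyrone written in alternating double bonds, the diene runs from C3 to C5: C9-C3 and C5-C7 drop to single bonds, and C7-C9 rises to a double bond. C1-C4 goes from a triple to a double bond. Each product is a bridged bicycle with C3 and C5 as bridgeheads, joined by three two-atom bridges: C9 and C7 with their double bond, C4 and C1 with theirs, and the ring oxygen with the carbonyl carbon of the intact lactone.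

Every barrier below is computed at B3LYP-D3(BJ)/def2-SVP in the gas phase; for either member a barrier is the height above the separated molecules; each structure is optimised at B3LYP-D3(BJ)/def2-SVP, and the harmonic frequencies are computed on it at the same level; two barriers that lie 1.0 kcal/mol or less apart count as too close to call; to get the zero-point-corrected energy, the harmonic vibrations' zero-point energy is added to the electronic energy.

The trifluoromethyl member's barrier stands at 19.2 kcal/mol and the methylthio member's at 14.7 kcal/mol in electronic energy: the methylthio member has the lower barrier, by 4.5 kcal/mol.

In the zero-point-corrected energy, the trifluoromethyl member has a barrier of 19.8 kcal/mol and the methylthio member one of 15.4 kcal/mol: the methylthio member has the lower barrier, by 4.4 kcal/mol.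

With the change of the kind of energy the trifluoromethyl member's barrier moves by +0.6 kcal/mol and the methylthio member's by +0.7 kcal/mol; the gap between the two, counted as the methylthio member's barrier less the trifluoromethyl member's, changes from -4.5 kcal/mol to -4.4 kcal/mol, by 0.1 kcal/mol.

Over 533 counted pairs, made of 315 reactions of this class, by size, the median move is 0.7 kcal/mol for a barrier and 0.2 kcal/mol for a gap, and eight gaps of ten move by 0.3 kcal/mol or less; where the gap is called in electronic energy, in 344 pairs, the order holds in the zero-point-corrected energy in 336, turns in none and is too close to call in 8; this pair is among those counted.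

Turning to a further pair of the class, the estimate of the gap in the zero-point-corrected energy is the gap in electronic energy, to within 0.3 kcal/mol in eight cases of ten; a barrier by itself moves by 0.7 kcal/mol in the median, at least twice as far as a gap (0.2 kcal/mol); the 0.3 kcal/mol comes from the spread of the gaps' moves and says nothing of the error of the harmonic treatment.

With 0.1 kcal/mol, the move of this pair's gap lies within the allowance of 0.3 kcal/mol; the pair's order holds: the methylthio member has the lower barrier in electronic energy and in the zero-point-corrected energy.

How often such an estimate holds was counted on some computed cases of the class; for further cases it may hold less often.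

Outside that comparison, on the same geometries, the more reliable ωB97M-V/def2-TZVP gives electronic barriers of 24.4 kcal/mol for the trifluoromethyl member and 23.2 kcal/mol for the methylthio member.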